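`C[C:8](=[C:1]=[O:2])/[C:7](O)=[CH:9]\C`

A: Two bonds have to be made. C7-C1 forms and C8-C9 forms. Nothing is broken outright in the drawing.

B: Show me the starting material.

A: It is `C[C:8](=[C:1]=[O:2])/[C:7](O)=[CH:9]\C`. C8 carries a methyl group and is doubly bonded to C1, which is doubly bonded to O2. C8 is also singly bonded to C7, the carbon with the hydroxyl group, and C7 is doubly bonded to C9, which has its own methyl group.

B: And the product?

A: It is `C[C:8]12[C:1](=[O:2])[C:7]1(O)[CH:9]2C`. C8 is now bonded to C1, C7 and C9. C7 is bonded to C1, C8 and C9. So there are two three-membered rings, and they share the bond between C7 and C8. C1 keeps its carbonyl oxygen O2.

B: What about the double bonds of the carbon chain?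

A: C7-C9 drops to a single bond, and C8-C1 drops to a single bond. The reacting atoms C1, C8, C7 and C9 form a ring of four atoms at the transition state.

B: Then I have three questions. Where on the path does the transition state lie? How high is it? Do the two new bonds close as a pair, or one and then the other?

A: Two conventions are needed for that. For the energies, what follows is electronic energy at B3LYP-D3(BJ)/def2-SVP in the gas phase wherever nothing else is named, with each barrier counted from the minimum at the reactant end of the path. For the bonds, the bond orders are of Wiberg's kind, in the IAO basis.

B: Start with the top of the profile. What do the two closing contacts look like there?

A: The calculation finds that the transition state comes at 49% of the stretch of the path in which the bonds change. Right next to it, at 50% of the stretch of the path in which the bonds change the electronic energy at B3LYP-D3(BJ)/def2-SVP in the gas phase is 56.5 kcal/mol above the minimum at the reactant end of the path, with C7-C1 at 1.58 Å (bond order 0.73), C8-C9 at 2.17 Å (0.38).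

B: So how high is the climb as a whole?

A: The calculation gives a barrier of 56.6 kcal/mol in electronic energy above the minimum at the reactant end of the path at B3LYP-D3(BJ)/def2-SVP in the gas phase. A single-point energy on the same geometry gives a barrier of 57.2 kcal/mol in electronic energy above the minimum at the reactant end of the path at ωB97M-V/def2-TZVP//B3LYP-D3(BJ)/def2-SVP in the gas phase.

B: Now the sequence of the two new bonds.

A: According to the calculation, along the path C8-C9 lags behind C7-C1.

B: Can that be put in terms of positions on the path?

A: Yes. By the computed bond orders, C7-C1 reaches half of its change at 37% of the stretch of the path in which the bonds change, while C8-C9 reaches half of its change at 57% of that stretch.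

B: Is there any resting place between the two closures?

A: The calculation finds that the path runs in one stage.

B: Then look at the product end. Both small rings are drawn closed there. What are the two new bonds like, and what is the energy?

A: The calculation shows that at 99% of the stretch of the path in which the bonds change the electronic energy at B3LYP-D3(BJ)/def2-SVP in the gas phase is 25.3 kcal/mol above the minimum at the reactant end of the path, with C7-C1 at 1.46 Å (bond order 0.99), C8-C9 at 1.53 Å (0.90).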